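How far does the barrier of this step move between two kinds of calculation, and what do I allow for on a next step of its kind?

Begin with the groups on and next to the reacting atoms, as the reaction is drawn: `CC(=O)O/[CH:8]=[CH:2]/[C:4](C)=[CH2:3].N#C[C:7]#[CH:1]>>CC(=O)O[C@H:8]1[CH:2]=[C:4](C)[CH2:3][C:7](C#N)=[CH:1]1`. The step drawn here, read from left to right, is a Diels-Alder reaction with an alkyne as the dienophile.

The diene is `[CH2:3]=[C:4](C)/[CH:2]=[CH:8]/OC(C)=O`: four carbons in a row, C8, C2, C4 and C3, with double bonds at C8-C2 and C4-C3 and a single bond at C2-C4 between them. The end atom C8 carries an acetate group through its oxygen, along with one hydrogen. Its neighbour C2 bears one hydrogen. The inner atom C4 carries a methyl group, and the other end, C3, is a methylene end with two hydrogens. The dienophile is `[CH:1]#[C:7]C#N`, with a triple bond between C7 and C1. C7 carries the cyano group, and C1 is the terminal carbon, with one hydrogen.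

Two bonds form: C3-C7 joins the methylene end to the cyano-bearing carbon, and C8-C1 joins the acetate-bearing carbon to the terminal carbon. In the same step, C4-C2 rises to a double bond, C3-C4 and C2-C8 each drop to a single bond, and C7-C1 drops from a triple to a double bond. At the saddle point the reacting atoms form a ring of six atoms: C3, C7, C1, C8, C2 and C4.

What is new in `CC(=O)O[C@H:8]1[CH:2]=[C:4](C)[CH2:3][C:7](C#N)=[CH:1]1` is a six-membered carbon ring with double bonds at C2-C4 and C7-C1 and a stereocentre at C8. The acetate and cyano groups stand on ring atoms linked through C1, and the methyl and cyano groups on ring atoms linked through C3.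

Geometries from B3LYP-D3(BJ)/def2-SVP; on them electronic energies in the gas phase, barriers from the separated molecules. This step's barrier reads 13.7 kcal/mol at B3LYP-D3(BJ)/def2-SVP and 16.0 kcal/mol at B3LYP-D3(BJ)/def2-TZVP, a move by +2.3 kcal/mol. That move has a median of +2.5 kcal/mol in its class (78 steps computed alike) and runs from +1.6 kcal/mol to +3.1 kcal/mol in eight of ten: this step lies inside that span. A next step of this class computed alike: its barrier at B3LYP-D3(BJ)/def2-SVP plus the class's median, give or take 0.9 kcal/mol, is what to expect at B3LYP-D3(BJ)/def2-TZVP: it held in eight of ten or more of these steps. Tried on this step: 16.2 kcal/mol expected, 16.0 kcal/mol found at B3LYP-D3(BJ)/def2-TZVP: off by 0.2 kcal/mol, inside the allowance.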